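`CCC(=O)[N:6]1[CH:2]=[CH:1][CH2:9]1`

The bonds at stake are N6-C9, N6-C2, C1-C9 and C2-C1, and the step that holds them is drawn as `CCC(=O)[N:6]1[CH:2]=[CH:1][CH2:9]1>>CCC(=O)/[N:6]=[CH:2]/[CH:1]=[CH2:9]`. Reading the two sides, N6-C9 breaks and the ring of four atoms, N6, C2, C1 and C9, opens. N6-C2 rises to a double bond. C1-C9 rises to a double bond. C2-C1 drops to a single bond. The propanoyl group on N6 stands on both sides as drawn. The step drawn here, read from left to right, is a ring opening of N-acyl-2-azetines to N-acyl-1-azadienes.

A sceptic wants three things settled before trusting any figure. How high is the barrier on the way from the ring to the open chain? How much energy lies between the two ends? And how far does each number depend on the level that delivers it? That last question calls for care about the geometries. The saddle point and the minima on both sides were optimised at B3LYP-D3(BJ)/def2-SVP in gas phase, and every other level is a single point on those geometries.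

Here the level is B3LYP-D3(BJ)/def2-SVP in the gas phase, energies are told in electronic energy and a barrier is measured from the reactant at its lowest located minimum, save where something else is named. What, then, is the height at the geometry's own level? The step has a barrier that comes to 35.8 kcal/mol above the reactant at its lowest located minimum, in electronic energy at B3LYP-D3(BJ)/def2-SVP in the gas phase. And the two ends? Between them lies a reaction energy that comes to -11.7 kcal/mol between the reactant and the product, each at its lowest located minimum, in electronic energy at B3LYP-D3(BJ)/def2-SVP in the gas phase.

What does the dispersion term contribute to that barrier? At B3LYP-D3(BJ)/def2-SVP, in electronic energy, the D3(BJ) dispersion term moves the barrier, counted from the reactant at its lowest located minimum, by 0.0 kcal/mol: the two values count as about the same. The sceptic still asks for the figures with the term taken away. The step then has a barrier that comes to 35.8 kcal/mol above the reactant at its lowest located minimum, in electronic energy at B3LYP/def2-SVP//B3LYP-D3(BJ)/def2-SVP in the gas phase. Its two ends are separated by a reaction energy that comes to -12.4 kcal/mol between the reactant and the product, each at its lowest located minimum, in electronic energy at B3LYP/def2-SVP//B3LYP-D3(BJ)/def2-SVP in the gas phase.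

Does the basis set count, with everything else kept? The step now has a barrier that comes to 32.9 kcal/mol above the reactant at its lowest located minimum, in electronic energy at B3LYP-D3(BJ)/def2-TZVP//B3LYP-D3(BJ)/def2-SVP in the gas phase. Its two ends are separated by a reaction energy that comes to -15.3 kcal/mol between the reactant and the product, each at its lowest located minimum, in electronic energy at B3LYP-D3(BJ)/def2-TZVP//B3LYP-D3(BJ)/def2-SVP in the gas phase. Going from B3LYP-D3(BJ)/def2-SVP to B3LYP-D3(BJ)/def2-TZVP//B3LYP-D3(BJ)/def2-SVP, in electronic energy in the gas phase, lowers the barrier, counted from the reactant at its lowest located minimum, by 2.9 kcal/mol.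

Next comes a different functional, taken with two basis sets. What does it give on the basis set used so far? The step has a barrier that comes to 41.5 kcal/mol above the reactant at its lowest located minimum, in electronic energy at ωB97X-D/def2-SVP//B3LYP-D3(BJ)/def2-SVP in the gas phase. For the two ends there is a reaction energy that comes to -6.4 kcal/mol between the reactant and the product, each at its lowest located minimum, in electronic energy at ωB97X-D/def2-SVP//B3LYP-D3(BJ)/def2-SVP in the gas phase. Going from B3LYP-D3(BJ)/def2-SVP to ωB97X-D/def2-SVP//B3LYP-D3(BJ)/def2-SVP, in electronic energy in the gas phase, raises the barrier, counted from the reactant at its lowest located minimum, by 5.7 kcal/mol.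

And on the second basis set of this functional? Here the step has a barrier that comes to 38.5 kcal/mol above the reactant at its lowest located minimum, in electronic energy at ωB97X-D/6-311+G(d,p)//B3LYP-D3(BJ)/def2-SVP in the gas phase. The two ends are separated by a reaction energy that comes to -10.2 kcal/mol between the reactant and the product, each at its lowest located minimum, in electronic energy at ωB97X-D/6-311+G(d,p)//B3LYP-D3(BJ)/def2-SVP in the gas phase. Going from B3LYP-D3(BJ)/def2-SVP to ωB97X-D/6-311+G(d,p)//B3LYP-D3(BJ)/def2-SVP, in electronic energy in the gas phase, raises the barrier, counted from the reactant at its lowest located minimum, by 2.7 kcal/mol.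

One level remains, a third functional with a basis set of its own. What has to be known is the same as before. The step has a barrier that comes to 39.3 kcal/mol above the reactant at its lowest located minimum, in electronic energy at M06-2X/6-31G(d)//B3LYP-D3(BJ)/def2-SVP in the gas phase. For the two ends there is a reaction energy that comes to -10.2 kcal/mol between the reactant and the product, each at its lowest located minimum, in electronic energy at M06-2X/6-31G(d)//B3LYP-D3(BJ)/def2-SVP in the gas phase. Going from B3LYP-D3(BJ)/def2-SVP to M06-2X/6-31G(d)//B3LYP-D3(BJ)/def2-SVP, in electronic energy in the gas phase, raises the barrier, counted from the reactant at its lowest located minimum, by 3.5 kcal/mol.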